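Trust nothing that the structures or the calculation cannot supply. Begin at the reactant end of the path, with every bond still as drawn. The reactant is `C[C:1]12[N:6]=[CH:3][C:4]1(O)[CH:9]=[N:2]2`. It is a bicycle of two four-membered rings that share one bond, C4-C1. C1 carries the methyl group and is bonded to both nitrogens, N6 and N2. C4 carries the hydroxyl group and is bonded to both of the ring carbons that hold a hydrogen, C3 and C9. One four-membered ring runs through C1, N6, C3 and C4; the other runs through C1, N2, C9 and C4. Each ring holds one carbon-nitrogen double bond.

The product is `C[c:1]1[n:6][cH:3][c:4](O)[cH:9][n:2]1`, a single six-membered ring. The six ring atoms are those of the reactant, and their outer links are all still there. What is gone is the shared bond across the middle. So the drawn structures demand one thing only: C4-C1 breaks. The six bonds around the rim stay bonds, and the calculation counts a change of bond order for each of them. No atom moves from one neighbour to another, and nothing is added or expelled.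

What has to be known, then? Three things. How long is the shared bond, and how much bond is there in it, at each place along the way? Where on the way does the transition state lie? How high is the barrier?

A bond order needs a definition to mean anything: the bond orders are of Wiberg's kind, in the IAO basis. An energy needs a convention as well: unless something else is named, an energy here is an electronic energy at B3LYP-D3(BJ)/def2-SVP in the gas phase, and a barrier is counted from the minimum at the reactant end of the path.

Now to the path. Does it pass through any resting place between the bicycle and the ring? The calculation finds that the path has a single stage.

The place to look at is the bond across the middle, at the opening of the stretch. The calculation gives that at 5% of the stretch of the path in which the bonds change the electronic energy at B3LYP-D3(BJ)/def2-SVP in the gas phase is 2.7 kcal/mol above the minimum at the reactant end of the path, with C4-C1 at 1.63 Å (bond order 0.84).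

The thing to watch next is the same pair of atoms, C4 and C1, at the place where the energy has its maximum. Where is that place? The calculation finds that the transition state lies at 59% of the stretch of the path in which the bonds change. What do the two bridgehead carbons look like there? The calculation gives that at 59% of the stretch of the path in which the bonds change the electronic energy at B3LYP-D3(BJ)/def2-SVP in the gas phase is 10.9 kcal/mol above the minimum at the reactant end of the path, with C4-C1 at 1.89 Å (bond order 0.49).

How does that place stand when it is judged by the bonds and their changes? According to the calculation, judged by how far the bond changes have come, the transition state is central.

One question is left, the height, and a sceptic asks it of two methods. On the path's own geometries the calculation gives a barrier of 10.9 kcal/mol in electronic energy above the minimum at the reactant end of the path at B3LYP-D3(BJ)/def2-SVP in the gas phase. With the energy taken anew on the same geometries, the calculation gives a barrier of 13.9 kcal/mol in electronic energy above the minimum at the reactant end of the path at ωB97M-V/def2-TZVP//B3LYP-D3(BJ)/def2-SVP in the gas phase.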